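The forecaster in this case had the drawn structures, the bonds that change, the level and the medium. It had no length, energy, charge or bond order from the calculation. The reaction as drawn is `CO[B:8](OC)[CH2:4][C:1]#[CH:2].CC(C)[CH:9]=[O:7]>>CO[B:8](OC)[O:7][C@@H:9](C(C)C)[CH:2]=[C:1]=[CH2:4]`.

As drawn, from left to right, this step is a propargylboration of an aldehyde, in which the far end of the triple bond takes the carbonyl carbon over a ring of six.

Partner A is `[CH:2]#[C:1][CH2:4][B:8](OC)OC`, which bears C1, C2, C4 and B8, and partner B is `CC(C)[CH:9]=[O:7]`, which bears O7 and C9.

Reading the drawing atom by atom gives the following. In partner A, B8 carries two methoxy groups and the methylene carbon C4. C4 is joined to C1, and C1 is triple-bonded to the terminal carbon C2. In partner B, C9 is the carbonyl carbon, double-bonded to O7 and bearing an isopropyl group and a hydrogen. In the product, C9 is bonded to C2 and O7, B8 is bonded to O7 and the two methoxy groups, and C2, C1 and C4 make up an allene with its methylene end at C4. C2-C9 forms, B8-O7 forms and C4-B8 breaks. C1-C4 rises to a double bond, and O7-C9 drops to a single bond. The ring of six passes through B8, O7, C9, C2, C1 and C4.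

The forecaster reasoned that turning a triple bond into an allene should cost somewhat more than the matching shift of an allyl group, and it expected a barrier above the complex on that account. It reasoned that C9 would be only partly pyramidalized at the transition state, and it expected C2-C9 to stay long. It reasoned that the boron-oxygen interaction would drive the bond formation. The forecaster expected C4-B8 to stretch, since boron should give up the carbon as it acquires the oxygen. From the state of these two bonds the forecaster concluded that the transition state would sit centrally between the complex and the product.

The calculation takes up these questions one at a time, starting from the geometry. The optimised structure carries a single imaginary frequency of 310i cm-1, and C2-C9 makes up 80% of the stretching of the three forming and breaking bonds in the imaginary mode. For the forming carbon-carbon bond, the structure has C2-C9 measuring 2.22 Å at the transition state. The forecast of 2.25 Å for C2-C9 is 0.03 Å longer than the calculated value and counts as a hit. The path ends with C2-C9 measuring 1.52 Å at the product end of the path.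

On the breaking side, the path opens with C4-B8 measuring 1.60 Å at the reactant end of the path and reaches C4-B8 measuring 1.75 Å at the transition state. The forecast of 1.92 Å for C4-B8 is 0.17 Å longer than the calculated value. The oxygen-boron bond has B8-O7 measuring 1.56 Å, and the path ends with B8-O7 measuring 1.37 Å at the product end of the path.

The next measures are electronic, and charges are IAO charges and bond orders are Wiberg bond orders in the IAO basis, at B3LYP-D3(BJ)/def2-SVP. How far has each bond come at the transition state? The calculation has a C2-C9 bond order of 0.29 at the transition state, a B8-O7 bond order of 0.68 and a C4-B8 bond order of 0.66. Around the ring it also has a C1-C4 bond order of 1.25, a C2-C1 bond order of 2.49 and an O7-C9 bond order of 1.42. Expressed as progress, C2-C9 has made 29% of its change in bond order, B8-O7 has made 61% of its change in bond order and C4-B8 has made 28% of its change in bond order. The three forming and breaking bonds have made 40% of their change in bond order on average. The blind forecast that the transition state would be central does not hold: this is an early transition state. B8-O7 is further along than C2-C9 at the transition state, and B8-O7 is further along than C4-B8 at the transition state. Along the path the bonds change in one stage, and along the path B8-O7 changes before C4-B8.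

Where does the charge go? Partner B has given up 0.12 e of charge at the transition state, and partner A has taken up 0.12 e of charge at the transition state. On the carbonyl oxygen, the path opens with O7 with a charge of -0.39 e at the reactant end of the path and arrives at O7 with a charge of -0.33 e at the transition state. The carbonyl carbon opens with C9 with a charge of 0.28 e at the reactant end of the path and arrives at C9 with a charge of 0.24 e at the transition state. Among the frontier orbitals, the gap from the HOMO of partner A to the LUMO of partner B at B3LYP-D3(BJ)/def2-SVP, 6.1 eV, is smaller than the gap from the HOMO of partner B to the LUMO of partner A at B3LYP-D3(BJ)/def2-SVP, 8.1 eV.

What remains is the energy of the step. For the energies, barriers are counted from the complex of the two partners; unless something else is named they are given in electronic energy, in the gas phase, at ωB97M-V/def2-TZVP//B3LYP-D3(BJ)/def2-SVP. Reaching the transition state costs 41.0 kcal/mol of electronic energy to distort partner A into its transition-state shape at B3LYP-D3(BJ)/def2-SVP in the gas phase. It also costs 10.4 kcal/mol of electronic energy to distort partner B into its transition-state shape at B3LYP-D3(BJ)/def2-SVP in the gas phase. Against these costs stands an electronic interaction energy of -50.0 kcal/mol between the two distorted partners at the transition state at B3LYP-D3(BJ)/def2-SVP in the gas phase. Across the whole step the calculation arrives at a reaction energy of -37.4 kcal/mol in electronic energy between the minima at the two ends of the path at ωB97M-V/def2-TZVP//B3LYP-D3(BJ)/def2-SVP in the gas phase. The height of the step comes last, with a 12.9 kcal/mol barrier in electronic energy above the complex of the two partners at ωB97M-V/def2-TZVP//B3LYP-D3(BJ)/def2-SVP in the gas phase. The blind forecast of 19.0 kcal/mol for the barrier in electronic energy above the complex of the two partners at ωB97M-V/def2-TZVP//B3LYP-D3(BJ)/def2-SVP in the gas phase lies 6.1 kcal/mol over the calculated value.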